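`COC(=O)c1ccc([C@H:4]2[CH:8]=[CH:1][CH2:5][O:9][S@:6]2=O)cc1`

The ring in which the bonds change runs from C4 through C8, C1, C5, O9 and S6 and back to C4, as drawn in `COC(=O)c1ccc([C@H:4]2[CH:8]=[CH:1][CH2:5][O:9][S@:6]2=O)cc1>>COC(=O)c1ccc(/[CH:4]=[CH:8]/[CH:1]=[CH2:5])cc1.O=[S:6]=[O:9]`. The step drawn here, read from left to right, is a retro-hetero-Diels-Alder loss of sulfur dioxide from a sultine to a diene.

The reactant `COC(=O)c1ccc([C@H:4]2[CH:8]=[CH:1][CH2:5][O:9][S@:6]2=O)cc1` is the sultine, and its ring, as drawn, has six members: four carbons, one oxygen and one sulfur. Going round it, C4 is bonded to S6 and to C8. C8 and C1 share the one carbon-carbon double bond of the ring. C1 is bonded to the methylene carbon C5, C5 carries O9, and O9 is bonded to S6. S6 also bears a second oxygen, doubly bonded and outside the ring. That oxygen stays on sulfur, and its bond is absent from the list of bonds that change.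

The substituents are few. C4 bears one hydrogen and a benzene ring, and this benzene ring carries a methyl ester group at the position para to C4. C8 and C1 each bear one hydrogen, and C5 bears two. As drawn, C4 and S6 are both stereocentres.

Two bonds break in this step, C4-S6 and C5-O9. The carbon skeleton is rewritten in the same step: C4-C8 rises to a double bond, C1-C5 rises to a double bond, and C8-C1 drops to a single bond. On the sulfur side, O9-S6 rises to a double bond. At the transition state the reacting atoms form a ring of six atoms, and its shape is endo.

The products are the diene `[CH2:5]=[CH:1]/[CH:8]=[CH:4]/c1ccc(C(=O)OC)cc1` and sulfur dioxide `O=[S:6]=[O:9]`. The diene is an open chain of the four carbons in the order C4, C8, C1, C5. Its C5 end is a terminal methylene group, and its C4 end carries the benzene ring with the ester group, both of which keep all their bonds. The C4-C8 double bond is drawn trans. In sulfur dioxide, S6 holds O9 and the second oxygen. The drawn structures give these two ends of the path, and the points between them belong to the calculation.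

How far a bond has come means the share that it has made of its change in Wiberg bond order between the path's two ends; energies are electronic, at B3LYP-D3(BJ)/def2-SVP, in the gas phase, counted from the minimum at the reactant end of the path. 18.1 kcal/mol up to the saddle point, +5.8 kcal/mol from end to end of the path. The saddle point has C4-S6 at 2.38 Å (bond order 0.34) and C5-O9 at 1.88 Å (bond order 0.46). There the two breaking bonds have come 56% of their way on the mean; in its class, 63 steps computed alike, the median is 56% and eight of ten lie between 52% and 57%: this step lies at that median. Cut in two at their median reaction energy, +7.4 kcal/mol, these steps part so: the less uphill half has its saddle points at a median of 54%, the other half at 56%: in this class the bonds have come less far at the saddle points of the less uphill steps; this step is of the less uphill half. Its class beside two others computed alike, in the order of their median reaction energies; each gives that median and the median of how far the bonds have come at the saddle points: an uncatalysed four-centre hydrosilylation of a carbonyl group, 32 steps: -36.1 kcal/mol, 42%; a cycloreversion of a primary ozonide to a carbonyl oxide and a carbonyl compound, 32 steps: -10.1 kcal/mol, 54%; this step's class, 63 steps: +7.4 kcal/mol, 56%. A next step of this step's class has 4 points to allow for around the class's median: eight of ten or more of its steps keep within that; less far the less uphill that next step is.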